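`CO[C:2]1=[C:6](c2ncco2)[CH2:7][O:1][C:5](=O)[CH2:3]1`

A methoxy group sits on C2 and an oxazole ring sits on C6, and these two carbons share the double bond of the starting material. The oxazole is attached through its carbon between nitrogen and oxygen. The starting material is `COC1=C(c2ncco2)COC(=O)C1`, with the reacting atoms labelled in `CO[C:2]1=[C:6](c2ncco2)[CH2:7][O:1][C:5](=O)[CH2:3]1`. It is a cyclic ester with six ring members: five carbons and one oxygen.

Walking round the ring from C6, the next atom is C7, a methylene carbon, and C7 is joined to the ring oxygen O1. O1 is joined to the carbonyl carbon C5. C5 is joined to C3, another methylene carbon, and C3 closes the ring onto C2. Each methylene therefore stands next to one carbon of the double bond: C7 beside C6 with the oxazole, and C3 beside C2 with the methoxy group. C3 and C7 carry only hydrogens as substituents, and C5 carries its carbonyl oxygen.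

In this step the ring comes apart at two places. C3-C5 breaks and C7-O1 breaks, so the neighbours C5 and O1 leave the rest of the ring as one unit. O1-C5 rises to a double bond, and that unit, with the carbonyl oxygen still on C5, is carbon dioxide, `O=C=O`. In the remaining carbon chain, C3-C2 rises to a double bond, C6-C7 rises to a double bond, and C2-C6 drops to a single bond.

The product left behind is the open-chain diene `[CH2:3]=[C:2](OC)[C:6](=[CH2:7])c1ncco1`. Its four-carbon chain runs C3, C2, C6, C7, with C3 and C7 as the two methylene ends. The methoxy group stays on C2 and the oxazole ring stays on C6, so both groups stand on the two inner carbons of the diene, joined to each other by the single bond between them.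

For this reaction's class there is a card, counted over 38 reactions that we computed ourselves; as drawn, each is a retro-hetero-Diels-Alder loss of carbon dioxide from a 3,6-dihydro-2-pyranone to a diene, and each has a path that joins its two ends; all of them start from a 3,6-dihydro-2-pyranone with groups at positions 4 and 5, and have an aryl or hetaryl group as their varied group. A barrier counts from the minimum at the reactant end of the path; all energies are electronic, at ωB97M-V/def2-TZVP//B3LYP-D3(BJ)/def2-SVP in the gas phase. The card's barriers have a median of 44.5 kcal/mol; eight of ten lie between 43.0 kcal/mol and 48.5 kcal/mol. How far such an estimate carries, the members show: left out in turn and given the median of the others, they are missed by 1.7 kcal/mol on the mean; for 71% of them the estimate lies within two kcal/mol. The card's estimate for this reaction, made without it, comes to 44.6 kcal/mol. Its calculated barrier is 37.0 kcal/mol. Against the card's middle eight tenths this barrier lies under the span's lower end. At 7.6 kcal/mol too high, the estimate's miss is larger than the card's mean error of 1.7 kcal/mol. At the saddle point, C3-C5: between 1.70 Å and 1.78 Å in eight of ten of the card's reactions, 1.75 Å by the card's estimate, 1.70 Å in the calculation; C7-O1: between 2.17 Å and 2.25 Å in eight of ten of the card's reactions, 2.22 Å by the card's estimate, 2.25 Å in the calculation. The saddle point is central, judged by how far the bond changes have come.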